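On seeing the two structures, the forecaster thought of a cycloaddition in which a three-atom unit of one molecule adds across the double bond of the other. The structures themselves say this much: partner A is `[N-:1]=[N+:3]=[CH:8]c1ccc(Cl)cc1`, which bears N1, N3 and C8, and partner B is `[CH2:9]=[CH:5]SC`, which bears C5 and C9. The whole change is `Clc1ccc([CH:8]=[N+:3]=[N-:1])cc1.CS[CH:5]=[CH2:9]>>CS[C@H:5]1[C@@H:8](c2ccc(Cl)cc2)[N:3]=[N:1][CH2:9]1`. Two bonds form, C8-C5 and N1-C9, so a five-membered ring closes, and it holds both nitrogen atoms, the carbon that bears the chlorophenyl group, the carbon that bears the methylthio group and the methylene carbon.

The forecaster judged the alkene to be rich in electrons and the diazo unit to be able to react either way. It reasoned that the chlorine on the aryl ring would help the pairing somewhat, but it thought that the pairing would stay without strong activation. A barrier of middling height was therefore expected, counted from a weakly bound complex of the two molecules. For the geometry, the forecaster reasoned that the sulfur substituent would hold back the bond to the carbon that carries it. The carbon-carbon contact should then be the longer of the two, and the contact from nitrogen to the methylene end should be the more developed one. Both distances were expected to lie in the usual range of such ring closures. The forecaster assumed that the reaction would release energy and that the new ring would be an easy one to close. From this it concluded that the transition state would be early.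

The calculation locates a saddle point at which the reacting atoms form a ring of five atoms, and the path runs in one stage. The geometry comes before the energies. At that saddle point the optimised structure has C8-C5 at 2.30 Å at the transition state. The forecast of 2.40 Å for C8-C5 came out 0.10 Å too long, which counts as a hit. The contact between nitrogen and the methylene carbon is found with N1-C9 at 2.13 Å. For this second distance, the forecast of 2.22 Å for N1-C9 came out 0.09 Å too long, which counts as a hit. In the ring as it stands once closed, the same two contacts appear as C8-C5 at 1.55 Å at the product end of the path and N1-C9 at 1.48 Å.

How far the electrons have moved is a separate question from the distances, and it needs a convention: the charges are IAO charges and the bond orders are of Wiberg's kind, in the IAO basis, at B3LYP-D3(BJ)/def2-SVP. By that measure, C8-C5 stands at 34% of its change in bond order at the transition state, and N1-C9 stands at 39% of its change in bond order. The calculation also states that on average the two forming bonds stand at 37% of their change in bond order. On the position of the saddle point along the path, the blind forecast that the transition state would be early holds: the transition state is early.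

The energies remain, and they too need a convention: energies are given in electronic energy at M06-2X/def2-TZVP//B3LYP-D3(BJ)/def2-SVP in the gas phase, unless something else is named, and a barrier is counted from the complex of the two partners. The ring closure comes with a -23.9 kcal/mol reaction energy in electronic energy between the minima at the two ends of the path at M06-2X/def2-TZVP//B3LYP-D3(BJ)/def2-SVP in the gas phase. The climb to the saddle point is a barrier in electronic energy above the complex of the two partners at M06-2X/def2-TZVP//B3LYP-D3(BJ)/def2-SVP in the gas phase that comes to 26.3 kcal/mol. Set against this value, the blind forecast of 17.0 kcal/mol for the barrier in electronic energy above the complex of the two partners at M06-2X/def2-TZVP//B3LYP-D3(BJ)/def2-SVP in the gas phase came out 9.3 kcal/mol too low.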